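The question is how the four computed paths of the cycloaddition of `C=[N+](C)[N-]C(C)=O` to `C=C[N+](=O)[O-]` compare at their transition states, and what goes with their barriers.

In `CC(=O)[N-:7][N+:9](C)=[CH2:8]` the acetyl group sits on N7, which carries the formal negative charge; N9, with its methyl group and the formal positive charge, is double-bonded to the methylene carbon C8. In `O=[N+]([O-])[CH:5]=[CH2:6]` the nitro group sits on C5, and C6 is the unsubstituted methylene end of the double bond. Each path forms two bonds, while C8-N9 and C5-C6 each drop to a single bond. The fork lies in the pairing of the ends. One pairing forms C8-C5 and N7-C6, in `CC(=O)[N-:7][N+:9](C)=[CH2:8].O=[N+]([O-])[CH:5]=[CH2:6]>>CC(=O)[N:7]1[N:9](C)[CH2:8][C@H:5]([N+](=O)[O-])[CH2:6]1`, and leads to `CC(=O)[N:7]1[CH2:6][C@@H:5]([N+](=O)[O-])[CH2:8][N:9]1C`; the nitro-bearing carbon there stands between two ring methylene carbons. The other pairing forms C8-C6 and N7-C5, in `CC(=O)[N-:7][N+:9](C)=[CH2:8].O=[N+]([O-])[CH:5]=[CH2:6]>>CC(=O)[N:7]1[N:9](C)[CH2:8][CH2:6][C@H:5]1[N+](=O)[O-]`, and leads to `CC(=O)[N:7]1[C@H:5]([N+](=O)[O-])[CH2:6][CH2:8][N:9]1C`; here the nitro-bearing carbon is bonded to N7. Both products hold a five-membered ring. Each pairing comes in two shapes of the transition state, endo and exo, and the four paths go by these names: the exo substituted carbon at carbon path, the exo substituted carbon at nitrogen path, the endo substituted carbon at nitrogen path and the endo substituted carbon at carbon path.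

From these structures the forecaster reasoned that the acetyl group would drain the lone pair of N7 and, mistakenly, that C8 would be the richer end; in an azomethine imine the richer, nucleophilic end is the terminal nitrogen, here N7. The forecaster expected that C8 would make first contact with the unsubstituted C6 and that charge would gather on C5 beside the nitro group. The forecaster argued that the pairing of C8 with C5 would put the early work on the nitrogen, wrongly taken to be the less nucleophilic end, and that both such paths should sit higher. Within each pairing the forecaster judged that the endo path should lie below the exo path through a favourable electrostatic contact of the nitro nitrogen with the N7 region.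

Barriers are counted from the separated molecules; unless something else is named they are given in electronic energy, in the gas phase, at ωB97M-V/def2-TZVP//B3LYP-D3(BJ)/def2-SVP. The blind forecast that the barriers would rise in the order the endo substituted carbon at nitrogen path, the exo substituted carbon at nitrogen path, the endo substituted carbon at carbon path and the exo substituted carbon at carbon path does not hold: in rising order of the barrier in electronic energy above the separated molecules at ωB97M-V/def2-TZVP//B3LYP-D3(BJ)/def2-SVP in the gas phase: the endo substituted carbon at carbon path, 2.6 kcal/mol; the endo substituted carbon at nitrogen path, 3.8 kcal/mol, and the exo substituted carbon at carbon path, 4.4 kcal/mol, about the same; the exo substituted carbon at nitrogen path, 6.2 kcal/mol.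

For the endo pair, the endo substituted carbon at carbon path is favoured over the endo substituted carbon at nitrogen path, of the paths computed, and the barrier in electronic energy above the separated molecules at ωB97M-V/def2-TZVP//B3LYP-D3(BJ)/def2-SVP in the gas phase of the endo substituted carbon at nitrogen path lies 1.2 kcal/mol above that of the endo substituted carbon at carbon path. For the exo paths, the barrier in electronic energy above the separated molecules at ωB97M-V/def2-TZVP//B3LYP-D3(BJ)/def2-SVP in the gas phase of the exo substituted carbon at carbon path lies 1.8 kcal/mol above that of the endo substituted carbon at carbon path, and the barrier in electronic energy above the separated molecules at ωB97M-V/def2-TZVP//B3LYP-D3(BJ)/def2-SVP in the gas phase of the exo substituted carbon at nitrogen path lies 3.6 kcal/mol above that of the endo substituted carbon at carbon path.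

Next come the transition states themselves; by bond order is meant the Wiberg bond order in the IAO basis, by charge the IAO charge, at B3LYP-D3(BJ)/def2-SVP. The transition state is early in all four paths. C8-C5 stands at 19% of its change in bond order at the transition state of the exo substituted carbon at carbon path, and N7-C6 stands at 34% of its change in bond order. On the endo path with the same bonds, C8-C5 stands at 19% of its change in bond order at the transition state of the endo substituted carbon at carbon path, and N7-C6 stands at 35% of its change in bond order. The other pairing has its own two bonds: C8-C6 stands at 36% of its change in bond order at the transition state of the exo substituted carbon at nitrogen path, and N7-C5 stands at 17% of its change in bond order. In its endo case, C8-C6 stands at 43% of its change in bond order at the transition state of the endo substituted carbon at nitrogen path, and N7-C5 stands at 15% of its change in bond order. At the transition state of the exo substituted carbon at nitrogen path, N7-C5 is less advanced than C8-C6, and at the transition state of the endo substituted carbon at nitrogen path, N7-C5 is less advanced than C8-C6.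

Now the charges. In rising order of the charge on C8 at the transition state: the endo substituted carbon at nitrogen path, -0.19 e; the exo substituted carbon at nitrogen path, -0.16 e, and the endo substituted carbon at carbon path, -0.14 e, and the exo substituted carbon at carbon path, -0.14 e, about the same. On the alkene side, the calculation has C5 with a charge of -0.19 e at the transition state of the exo substituted carbon at carbon path and C6 with a charge of -0.20 e. The endo path with these bonds shows C5 with a charge of -0.18 e at the transition state of the endo substituted carbon at carbon path and C6 with a charge of -0.20 e. The exo path of the other pairing shows C5 with a charge of -0.09 e at the transition state of the exo substituted carbon at nitrogen path and C6 with a charge of -0.29 e. Its endo partner shows C5 with a charge of -0.12 e at the transition state of the endo substituted carbon at nitrogen path and C6 with a charge of -0.27 e.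

A second set of barriers belongs beside the first. The endo paths carry a barrier on the endo substituted carbon at carbon path of -3.4 kcal/mol in electronic energy above the separated molecules at B3LYP-D3(BJ)/def2-SVP in the gas phase and a barrier on the endo substituted carbon at nitrogen path of -3.4 kcal/mol in electronic energy above the separated molecules at B3LYP-D3(BJ)/def2-SVP in the gas phase. The exo paths carry a barrier on the exo substituted carbon at carbon path of -1.3 kcal/mol in electronic energy above the separated molecules at B3LYP-D3(BJ)/def2-SVP in the gas phase and a barrier on the exo substituted carbon at nitrogen path of -1.5 kcal/mol in electronic energy above the separated molecules at B3LYP-D3(BJ)/def2-SVP in the gas phase.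

Now the reaction energies. In rising order of the reaction energy in electronic energy between the separate, relaxed molecules of the two sides at ωB97M-V/def2-TZVP//B3LYP-D3(BJ)/def2-SVP in the gas phase: the endo substituted carbon at nitrogen path, -52.5 kcal/mol, and the exo substituted carbon at nitrogen path, -52.5 kcal/mol, about the same; the endo substituted carbon at carbon path, -49.1 kcal/mol, and the exo substituted carbon at carbon path, -49.1 kcal/mol, about the same. Does the reaction energy go along with the barrier here?

Among the four paths, in every pair that differs in both, the lower barrier in electronic energy above the separated molecules at ωB97M-V/def2-TZVP//B3LYP-D3(BJ)/def2-SVP in the gas phase goes with the higher reaction energy between the separate, relaxed molecules of the two sides; in two further pairs the barrier differs though the reaction energy does not.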